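The bonds that change are read from this step: `[Au+:5]<-1(<-[C:4](#[C:1]1C)c1c([NH2:3])ccc(c1)NC(COc1ccccc1C(C)(C)C)=O)<-[C:2]1N(C(C)=C(N1C)C)C>>[Au:5]([C:4]1c2c([NH2+:3][C:1]=1C)ccc(c2)NC(=O)COc1c(cccc1)C(C)(C)C)<-[C:2]1N(C)C(=C(N1C)C)C`. By the drawing, C1-N3 forms, and Au5-C1 breaks. The step is the closure of a five-membered ring by a neighbouring heteroatom on a gold-bound alkyne. At the start, Au5 holds the alkyne C4-C1 side-on and also carries C2, the carbon between the two ring nitrogens. The ligands on Au5 at the start include a tetramethyl imidazolylidene carbene. C1 bears a methyl group and C4 bears a benzene ring, with the amino nitrogen N3 on the neighbouring ring carbon. Para to N3, an amide nitrogen leads through a carbonyl and a methylene group to an aryl ether whose ring carries a tert-butyl group. In the end form, N3 bears the positive charge, C1 and C4 belong to the new ring, and Au5 carries C4 and C2. A neural network potential named OrbMol v2 gave the coordinates and energies. The system holds a single positive charge in all, with no counterion.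

The forecaster saw the drawing, the kind of step, the method and a note on the starting form, and no number. The forecaster reasoned that the strongly donating carbene left the gold fragment less electrophilic than a weaker ligand would, which was taken to raise the barrier somewhat. The forecaster judged N3 a good nucleophile, helped by the amide nitrogen para to it, though it reasoned that the lone pair had to reach C1 through a tight endo geometry at an imperfect angle. The methyl on C1 was judged to stabilise positive charge there, favouring attack at C1 and slippage of gold toward C4, while the aryloxy amide tail seemed too remote to matter. At the transition state the forecaster pictured gold sliding onto C4, with Au5-C1 stretched well past its side-on value and C1-N3 still long, a moderately early to central position for a delocalised cation and a neutral nucleophile. The new carbon-nitrogen and gold-vinyl sigma bonds counted for the product, while the lost alkyne pi bond, the poorly stabilised anilinium-like charge and some ring strain counted against it, and the forecaster looked for only moderate exothermicity.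

OrbMol v2 imitates ωB97M-V/def2-TZVPD; a small network taught at this level on similar steps corrected the electronic energies. Zero-point energy is left out of the electronic energies. Barriers are counted from the first minimum, as gas-phase electronic energy, unless noted. The computation gives a climb of 14.6 kcal/mol in electronic energy to the saddle point. The barrier is that of one initial conformer. The guess for the barrier in electronic energy, 14.0 kcal/mol, was 0.6 kcal/mol too low. Counted from the start, the final form is 5.6 kcal/mol lower in electronic energy. On the end minus the start in electronic energy the forecaster offered -7.0 kcal/mol, which is 1.4 kcal/mol too low. The free energy profile has a free energy barrier of 15.2 kcal/mol at 298 K and one atmosphere (Grimme's treatment of low modes), and the free energy of the step at 298 K comes to -0.9 kcal/mol. The thermal terms come from the potential without the correction. The electronic profile also holds a return barrier of 20.2 kcal/mol in electronic energy.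

How far has the attack gone at the top of the climb? C1-N3 is 2.33 Å at the saddle and 1.52 Å at the end. On C1-N3 at the transition state the forecaster named 2.00 Å, which is 0.33 Å too short. What happens to the side-on hold? At the start Au5-C1 is 2.25 Å, at the transition state 2.78 Å, at the end 3.10 Å. On Au5-C1 at the saddle point the forecaster named 2.60 Å, which is 0.18 Å too short. Au5-C4 moves from 2.23 Å through 2.09 Å at the saddle to 2.05 Å. The angle Au5-C4-C1 is 75° at the start, 110° at the transition state and 131° at the end. At the transition state C4-C1 stands at 1.26 Å; it is 1.23 Å at the start and 1.33 Å at the end. At the saddle point the angle C2-Au5-C4 is 172°, at the end 175°. Au5-C2 passes from 2.03 Å through 2.04 Å at the saddle point to 2.05 Å. Just this one step of the cycle was computed.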